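`CC[N-:2]/[N+:1](C)=[N:7]/C.C[CH:8]=[CH2:6]`

The question is how a methoxycarbonyl group in place of a methyl group on C8 changes the barrier and the transition state of the cycloaddition of the dipole `CC[N-:2]/[N+:1](C)=[N:7]/C` to an alkene.

In the dipole, the end atom N2 carries an ethyl group and the formal negative charge, the middle atom N1 carries a methyl group and the formal positive charge, and the other end atom N7 carries a methyl group. The alkene partner is `[CH2:6]=[CH:8]C` in the methyl member and `[CH2:6]=[CH:8]C(=O)OC` in the methoxycarbonyl member. In both, C6 is a bare methylene end and C8 bears the group that varies, so the change sits directly on an atom that receives a new bond. The methyl member is drawn as `CC[N-:2]/[N+:1](C)=[N:7]/C.C[CH:8]=[CH2:6]>>CC[N:2]1[N:1](C)[N:7](C)[C@H:8](C)[CH2:6]1`. Two bonds form, N7-C8 and N2-C6, and they close a ring of five atoms in which the three nitrogens stand in a chain.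

From the structures one would expect N2 to be a strongly nucleophilic end, and the dipole should have a high-lying occupied orbital. The forecaster reasoned that such a dipole would react best with an electron-poor alkene. It reasoned that the ester group would lower the unoccupied orbital of the alkene and would make C6 electrophilic. The methyl group should raise that orbital, and it should give no polarization to help bond formation at C6. The forecaster expected the methoxycarbonyl member to have the lower barrier and expected a definite gap between the two.

Energies are given in electronic energy at ωB97M-V/def2-TZVP//B3LYP-D3(BJ)/def2-SVP in the gas phase and a barrier is counted from the separated molecules, unless something else is named. Each member's transition state is the endo one; the exo paths are not compared here. On the order of the two members, the blind forecast that the methoxycarbonyl member would have the lower barrier holds: the barrier in electronic energy above the separated molecules at ωB97M-V/def2-TZVP//B3LYP-D3(BJ)/def2-SVP in the gas phase for the methoxycarbonyl member, 14.5 kcal/mol, is lower than that for the methyl member, 27.4 kcal/mol. The blind forecast of 5.0 kcal/mol for the gap by which the methoxycarbonyl member would lie below the other, both barriers taken in electronic energy above the separated molecules at ωB97M-V/def2-TZVP//B3LYP-D3(BJ)/def2-SVP in the gas phase, came out 7.9 kcal/mol too small. In the calculation, the barrier in electronic energy above the separated molecules at ωB97M-V/def2-TZVP//B3LYP-D3(BJ)/def2-SVP in the gas phase of the methyl member lies 12.9 kcal/mol above that of the methoxycarbonyl member.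

The group stands on C8. The bond to look at next is N7-C8, and then the bond at the other end of the alkene, N2-C6. In the optimised structures, N7-C8 at the transition state of the methoxycarbonyl member, 2.40 Å, is longer than that bond at the transition state of the methyl member, 2.14 Å. At the methylene end, N2-C6 at the transition state of the methyl member, 2.10 Å, is longer than that bond at the transition state of the methoxycarbonyl member, 1.90 Å.

Now the progress of these two bonds. The bond orders are of Wiberg's kind, in the IAO basis, at B3LYP-D3(BJ)/def2-SVP. On average the two forming bonds stand at 35% of their change in bond order at the transition state of the methoxycarbonyl member, and on average the two forming bonds stand at 40% of their change in bond order at the transition state of the methyl member. Taking each member in turn, at the transition state of the methoxycarbonyl member, N2-C6 is further along than N7-C8, and N2-C6 and N7-C8 are about equally far along at the transition state of the methyl member. For the evenness of the bond changes, the synchronicity at the transition state of the methoxycarbonyl member, 0.60, is smaller than that at the transition state of the methyl member, 0.96. Along the path, the transition state of the methoxycarbonyl member is early, and the transition state of the methyl member is central. At the end of the step, with the ring closed, the reaction energy in electronic energy between the separate, relaxed molecules of the two sides at ωB97M-V/def2-TZVP//B3LYP-D3(BJ)/def2-SVP in the gas phase for the methyl member, -36.5 kcal/mol, is lower than that for the methoxycarbonyl member, -30.5 kcal/mol.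

Does the barrier go along with the N2-C6 distance at the transition state?

In this pair the lower barrier in electronic energy above the separated molecules at ωB97M-V/def2-TZVP//B3LYP-D3(BJ)/def2-SVP in the gas phase goes with the shorter N2-C6 distance at the transition state.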